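How high is the barrier when each of these two amides turns about its carbon-nitrogen bond? Start from the drawings: `[C:2]([N:4]1[CH2:5][C@@H](CO)C[CH2:6]1)([c:3]1[cH:1]cc(C#Cc2ccc(OC)cc2)cc1)=[O:7]`, case A, and `c12ccccc2[nH][c:8]([C:14](=[O:13])[N:10]2[CH2:9][C@H](CCc3ccccc3)N(C(=O)[CH2:12]2)Cc2cc(C(F)(F)F)ccc2)[n:11]1`, case B. The step, each time, is a rotation around the carbon-nitrogen bond of a tertiary amide. In both drawings the carbonyl carbon carries an aromatic ring and the amide nitrogen belongs to a ring, which places a ring carbon on each side of the axis: C5 and C6 on N4, C9 and C12 on N10. Both energies and geometries were produced by OrbMol v2 (a neural network potential). At the moving part the drawings differ on both sides of the axis. In case A, C3 is a benzene ring carbon with hydrogen-bearing ring carbons on both sides, one of them C1, and N4 sits in a pyrrolidine whose hydroxymethyl group is on the carbon beside C5. In case B, C8 is the benzimidazole carbon between N11 and a ring nitrogen bearing hydrogen, and N10 sits in a piperazinone, where C12 leads to the lactam carbonyl and C9 to the carbon bearing a phenylethyl group.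

Take case A first. The side of O7 of case A is held by C6 in the starting form and by C5 in the final form. The torsion O7-C2-N4-C6 of case A moves from about 0° through 62° at the top of the barrier to about 160°. At the top of the barrier C6 and C5 of case A straddle the carbonyl plane and lean toward O7. At the top of the barrier C2-N4 of case A comes to 1.43 Å; it is 1.36 Å in the starting form and 1.36 Å in the final form. The total of the bond angles around N4 of case A moves from 357° through about 335° at the top of the barrier to 356°. C3-C2 of case A turns as well on the way. The twist about C3-C2 (zero when flat) of case A goes from about 45° in the starting form to about 0° at the top of the barrier and to about 50° in the final form. The potential was built to copy ωB97M-V in def2-TZVPD.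

Case B runs on the same plan. The side of O13 of case B is held by C12 in the starting form and by C9 in the final form. In the starting form the torsion O13-C14-N10-C12 of case B is about 0°, at the top of the barrier 66°, in the final form about -175°. At the top of the barrier both groups on N10 of case B lean toward O13, one on each face of the carbonyl plane. C14-N10 of case B is 1.35 Å in the starting form, 1.42 Å at the top of the barrier and 1.35 Å in the final form. In the starting form the total of the bond angles around N10 of case B is 360°, at the top of the barrier about 335°, in the final form 360°. C14-O13 of case B goes from 1.23 Å in the starting form to 1.21 Å at the top of the barrier and to 1.23 Å in the final form. The departure from flat about C14-C8 of case B goes from about 0° in the starting form to about 5° at the top of the barrier and to about 5° in the final form.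

The measure is gas-phase electronic energy, from the first minimum. The computation gives a 14.5 kcal/mol barrier for case A and a 19.5 kcal/mol barrier for case B. Each barrier comes from one starting conformer only. The step of case A ends 1.7 kcal/mol above its start, with 12.8 kcal/mol for the reverse step of case A. One transition state was found in each molecule, and more may exist. The step of case B ends 1.6 kcal/mol above its start, and the same path gives a return barrier of case B of 17.9 kcal/mol. Case A passes over a barrier 5.0 kcal/mol lower than that of case B. The axes carry different neighbours, and beyond them case A has an alkyne leading to a methoxyphenyl ring, case B a trifluoromethylbenzyl group on the lactam nitrogen. The molecules differ in more than the groups beside the axis.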